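What happens, bond by bond, in the step `[CH2:3]=[CH:5][CH:4]=[CH2:8].O=C(C(F)(F)F)[C:7]1=[CH:2]CCC1>>O=C(C(F)(F)F)[C@@:7]12CCC[C@@H:2]1[CH2:8][CH:4]=[CH:5][CH2:3]2`, and how high is its barrier?

The answer starts from orbital energies, and here the level is ωB97M-V/def2-TZVP//B3LYP-D3(BJ)/def2-SVP in the gas phase, energies are told in electronic energy and a barrier is measured from the separated molecules, save where something else is named. Partner A is `[CH2:3]=[CH:5][CH:4]=[CH2:8]`, which bears C3, C4, C5 and C8, and partner B is `O=C([C:7]1=[CH:2]CCC1)C(F)(F)F`, which bears C2 and C7. The frontier orbitals of partner A come to the HOMO of partner A at -6.5 eV at B3LYP-D3(BJ)/def2-SVP and the LUMO of partner A at -1.0 eV at B3LYP-D3(BJ)/def2-SVP. Those of partner B come to the HOMO of partner B at -7.4 eV at B3LYP-D3(BJ)/def2-SVP and the LUMO of partner B at -2.3 eV at B3LYP-D3(BJ)/def2-SVP. Which pairing of a filled with an empty orbital lies closer in energy? The gap from the HOMO of partner A to the LUMO of partner B at B3LYP-D3(BJ)/def2-SVP, 4.2 eV, is smaller than the gap from the HOMO of partner B to the LUMO of partner A at B3LYP-D3(BJ)/def2-SVP, 6.4 eV.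

Now the structures. Partner A has two methylene ends, C3 and C8. In partner B, the double bond C7-C2 lies in a five-membered ring; C7 carries the carbonyl group with its trifluoromethyl group, and C2 carries one hydrogen. Two bonds form, C3-C7 and C8-C2, and the drawn product holds a new six-membered ring fused to the five-membered one. C3-C5, C4-C8 and C7-C2 each drop to a single bond, and C5-C4 rises to a double bond.

The step drawn here, read from left to right, is a Diels-Alder reaction. The group on the reacting carbon of the ring sits under the diene's two inner atoms, and the ring that holds the reacting double bond points away from them.

Three questions are open. How far has each new bond come at the saddle point? Does charge pass between the partners, and in which direction? What does it cost to bend each partner into shape?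

Bond orders are Wiberg bond orders in the IAO basis and charges are IAO charges, at B3LYP-D3(BJ)/def2-SVP. The optimised saddle point, with a single imaginary frequency of 460i cm-1, has C3-C7 at 2.66 Å and C8-C2 at 2.02 Å at the transition state. Its forming bonds carry a bond order of 0.18 for C3-C7 and a bond order of 0.48 for C8-C2. In terms of progress, C3-C7 has covered 18% of the way to its product bond order, and C8-C2 has covered 48% of the way to its product bond order. As for the sequence, along the path C8-C2 changes before C3-C7. The old double bond of partner B stands at a bond order of 1.35 for C7-C2 at the transition state, and the central bond of partner A stands at a bond order of 1.33 for C5-C4. On the whole path, the path runs in one stage, and the saddle point is early.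

Which partner gives electrons? In the calculation, partner A has given up 0.14 e of charge at the transition state, and partner B has taken up 0.14 e of charge at the transition state.

How high is the pass? The calculation gives a 15.9 kcal/mol barrier at ωB97M-V/def2-TZVP//B3LYP-D3(BJ)/def2-SVP in the gas phase, in electronic energy, above the separated molecules.

For the bending of each partner and the contact between them, the 17.0 kcal/mol of electronic energy to distort partner A, the 13.2 kcal/mol of electronic energy to distort partner B and the electronic interaction energy of -21.7 kcal/mol between them add up to the barrier of 8.5 kcal/mol in electronic energy above the separated molecules at B3LYP-D3(BJ)/def2-SVP in the gas phase.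

Where does the step end? It closes with a reaction energy of -41.4 kcal/mol at ωB97M-V/def2-TZVP//B3LYP-D3(BJ)/def2-SVP in the gas phase, in electronic energy, between the separate, relaxed molecules of the two sides.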